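Which bonds form and which break in the first reaction, `C[CH3:12].O=[N+]([O-])[C:10](O)=[O:8]>>C[CH2:12][C:10](O)([N+](=O)[O-])[OH:8]`? Read the labels across the arrow, and you find that C12-C10 forms, H12-O8 forms and C12-H12 breaks. C10-O8 drops to a single bond. That makes two bonds that form and one that breaks, plus one bond that stays in place with its order changed.

Now put chemistry on those labels. The molecule on the left that holds C12 is ethane, and H12 is one of the hydrogens on C12. Its partner is built around C10, a carbon bonded to a hydroxyl group, to a nitro group and, by a double bond, to O8. You can follow the broken bond by its two ends: the carbon end, C12, lands on C10, and the hydrogen end, H12, lands on O8. Ethane has added across a carbon-oxygen double bond. On the right of the arrow C10 carries four single bonds, and you can name what hangs on it: an ethyl group, a nitro group, the original hydroxyl group and a new hydroxyl group made of O8 and the former H12. The new things in the drawing are a carbon-carbon bond and that extra hydroxyl group. At the transition state the reacting atoms form a ring of four atoms.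

And what changes in the second reaction, `[C-:9]#[O+:5].C=[C:11](N)[N:3](C)C>>C=[C:11](N)[C:9](=[O:5])[N:3](C)C`? Here C9-C11 forms, N3-C9 forms and N3-C11 breaks. C9-O5 stands as a triple bond on the left of the arrow and as a double bond on the right. Again you count two bonds that form and one that breaks.

The labels sit on very different molecules this time. C9 and O5 are the carbon and the oxygen of carbon monoxide, drawn with a negative charge on C9 and a positive charge on O5. The partner is an alkene with a methylene end. Its other alkene carbon, C11, bears an amino group and a dimethylamino group, and N3 is the nitrogen of that dimethylamino group. Follow N3 across the arrow: it starts on C11 and ends on C9. The carbon of carbon monoxide has slipped in between C11 and N3. On the right C9 is a carbonyl carbon, bonded to C11, to O5 and to N3, which gives a dimethylamide group on the alkene carbon. The methylene end and the amino group stay on C11 throughout, and the formal charges of the left-hand side are gone. At the transition state three of the four named atoms form a ring, and a bond that changes lies outside it.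

Now lay the two drawings next to each other. In each, a new carbon-carbon bond appears, and the carbon that receives it also holds the oxygen whose multiple bond changes. The bond that breaks is a carbon-hydrogen bond in one drawing and a carbon-nitrogen bond in the other. Look also at where the hydrogens sit. In the first drawing they stand on both ethane carbons and on the hydroxyl oxygen. In the second they stand on the methylene end, on the amino nitrogen and on the two methyl groups. You can see plenty else that separates the two, from the nitro group on one side to the amino groups on the other.

Side by side, one or more of the bonds that form or break in the first reaction end at a hydrogen atom, in the second reaction none does; both start from two molecules and end as one; the two are paired because their electronic barriers lie within 5.0 kcal/mol, their heavy atoms within three, they share no molecule and are not of one class. Keep both broken bonds in view, the one on ethane and the one at the alkene carbon. The level is ωB97M-V/def2-TZVP on geometries from B3LYP-D3(BJ)/def2-SVP in the gas phase throughout; each barrier is counted from the separated molecules. Temperature 298.15 K; zero-point and thermal terms from a frequency calculation at B3LYP-D3(BJ)/def2-SVP. The barrier of the first reaction, kind by kind, in kcal/mol: 73.8 (electronic energy), 71.4 (with zero-point energy), 70.9 (enthalpy), 81.8 (free energy, harmonic, 1 atm), 80.3 (free energy, low modes after Grimme, 1 M). The barrier of the second reaction, kind by kind, in kcal/mol: 71.6 (electronic energy), 71.6 (with zero-point energy), 70.8 (enthalpy), 82.1 (free energy, harmonic, 1 atm), 80.1 (free energy, low modes after Grimme, 1 M). From 1 atm to 1 M both free-energy barriers fall by 1.9 kcal/mol at 298.15 K (RT ln 24.46): in each reaction two molecules become one saddle point. The low modes' treatment after Grimme moves the first reaction's barrier by about +0.4 and the second's by about 0.0 kcal/mol in the last step, apart from the standard state. In electronic energy the first reaction's barrier is the higher by 2.2 kcal/mol; in free energy (low modes after Grimme, 1 M) the two lie within 1.0 kcal/mol of each other: the gap has closed to within that mark. Step by step, the first reaction's barrier less the second's changes by -2.4 with zero-point energy, by +0.3 on the way to enthalpy, by -0.4 on the way to free energy and by +0.5 kcal/mol in the last step: together -2.0 kcal/mol, from +2.2 kcal/mol in electronic energy to +0.2 kcal/mol in free energy (low modes after Grimme, 1 M); a plus raises the first reaction's barrier against the second's. Of the four steps zero-point energy moves the gap most; among pairs of this kind (a hydrogen at the changing bonds in one reaction alone; both from two molecules to one) chosen as this one is, computed alike, in which one step leads at all, it is that step in 57 of every 100. Adding zero-point energy moves the first reaction's barrier by -2.4 and the second reaction's by 0.0 kcal/mol: the first reaction's step is the lower. C12-H12 sits on ethane, at the carbon that bears the methyl group, and it is the bond that breaks on that side of the arrow. Before anything changes the first reaction has seven bonds to hydrogen as drawn, the second ten. The first reaction has seven modes above 2,500 cm-1 in the two separate molecules and six at the saddle point; the second has ten and ten; in both the first count equals the number of bonds to hydrogen atoms; the first reaction has one such mode fewer at its saddle point and one bond to hydrogen that breaks, C12-H12; the second reaction has none fewer and none that breaks. Of the two zero-point steps the modes above 2,500 cm-1 give -4.5 in the first reaction and +0.4 kcal/mol in the second, the lower in the first reaction; all other modes together give +2.1 in the first and -0.4 kcal/mol in the second. The zero-point step is the lower where a hydrogen is among the atoms whose bonds form or break, as in 67 of 100 pairs of this kind; here every pair of the kind is counted, whichever step leads, and only the two zero-point steps are compared. Stretches of bonds to hydrogen make up the modes above 2,500 cm-1; the first reaction's saddle point has one such stretch fewer than the two separate molecules, that of the bond to hydrogen that breaks, and that stretch's zero-point energy comes off the barrier; of the gap of 4.9 kcal/mol that the modes above 2,500 cm-1 put between the two zero-point steps, all other modes together close 2.5 kcal/mol again.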